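`CC(=O)[CH:7]=[N+:8]=[N-:3].CO/[CH:1]=[CH:5]/C`

An acetyl group sits on C7, the carbon of the diazo unit, while a methoxy group sits on C1 and a methyl group on C5, the two carbons of the alkene: `CC(=O)[CH:7]=[N+:8]=[N-:3].CO/[CH:1]=[CH:5]/C>>CO[C@H:1]1[N:3]=[N:8][C@@H:7](C(C)=O)[C@@H:5]1C`. The step drawn here, read from left to right, is a 1,3-dipolar cycloaddition of a diazo compound to an alkene. The diazo compound is also a ketone: C7 carries one hydrogen and the acetyl group and is joined by a double bond to N8, which bears the formal positive charge, and the terminal N3 bears the formal negative charge. The alkene is an open chain in which C1 and C5 each carry one hydrogen, and its methoxy and methyl groups stand on opposite sides of the C1-C5 double bond. The product is one neutral molecule with a ring of five atoms, running C1, N3, N8, C7, C5, and a double bond links N3 and N8 in that ring. Two bonds form: C7-C5 joins the diazo carbon to the methyl-bearing alkene carbon, and N3-C1 joins the terminal nitrogen to the methoxy-bearing alkene carbon. C7-N8 drops to a single bond, and C5-C1 drops to a single bond. The formal charges on N3 and N8 are gone on the product side. C1, C5 and C7 are stereocentres of the product, each drawn with a defined configuration. The comparison is of electronic energies in the gas phase; reaction energies are differences between the separate, relaxed molecules of the two sides; the geometries come from B3LYP-D3(BJ)/def2-SVP and stay the same at both levels. For this step the calculation gives a reaction energy of -25.1 kcal/mol at B3LYP-D3(BJ)/def2-SVP and of -32.0 kcal/mol at ωB97M-V/def2-TZVP: the reaction energy shifts by -6.9 kcal/mol. Within the class, over 719 counted steps, the same change of level shifts the reaction energy by -5.9 kcal/mol in the median, by -7.4 kcal/mol to -4.4 kcal/mol in eight of ten; this step, one of those counted, lies inside that span. With a further step of this class in hand, take 5.9 kcal/mol off the value at B3LYP-D3(BJ)/def2-SVP, and the result estimates its reaction energy at ωB97M-V/def2-TZVP, usually to within 1.5 kcal/mol, as far as that span reaches from the median; the margin is on the shift between the two levels alone, not on how accurate either level is. On this step: -25.1 kcal/mol less 5.9 kcal/mol gives -31.0 kcal/mol; at ωB97M-V/def2-TZVP the calculation gives -32.0 kcal/mol, a gap of 1.0 kcal/mol, inside the margin.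

How often such an estimate holds was counted on some computed cases of the class; for further cases it may hold less often.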